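`CC[CH2:7]C[CH2:4][OH:8]`

Start with the ring of four atoms that the reacting atoms form at the saddle point, C4, O8, H7 and C7, and read them off this reaction: `CC[CH2:7]C[CH2:4][OH:8]>>CC[CH:7]1C[CH2:4]1.[OH2:8]`. The steps classed with this one are steps that start from one molecule, taken from two public data sets and computed anew; they share one pattern of bonds with it: a carbon-carbon bond forms, a hydrogen-oxygen bond forms, a carbon-hydrogen bond breaks and a carbon-oxygen bond breaks. For the class it counts which bonds change and which of them share an atom, nothing else in the molecule; no member has more than 10 non-hydrogen atoms. What is the starting molecule? You are looking at an alcohol, an unbranched carbon chain with a hydroxyl group at one end. C4 is the methylene carbon at that end: it bears two hydrogens and O8, and O8 bears one hydrogen of its own. Where is C7? Count along the chain from C4: one unlabelled methylene group stands between them, and C7 is the next carbon. C7 bears H7, a second hydrogen, that unlabelled methylene group and an ethyl group. The chain holds no double bond and no oxygen besides O8. Which bonds change? You can name all four: C7-H7 breaks, C4-O8 breaks, C4-C7 forms and O8-H7 forms. And what is new on the product side? There are two molecules. C4-C7 closes a ring of three carbons through the unlabelled methylene group, giving ethylcyclopropane, in which C4 bears two hydrogens and C7 bears one hydrogen and the ethyl group. O8 now bears the former H7 beside its own hydrogen, and that molecule is water. One level throughout, B3LYP-D3(BJ)/def2-SVP, gas phase, geometries and harmonic frequencies included; in this class one molecule passes through the saddle point; each barrier is taken from the minimum at the reactant end of the path. A barrier with zero-point energy is the electronic barrier plus the change in the energy that vibrations retain at absolute zero. With zero-point energy the barrier of this step reads 90.5 kcal/mol, in electronic energy 97.2 kcal/mol: they differ by the correction, -6.7 kcal/mol. In the 34 steps counted for this class the median correction is -5.5 kcal/mol, four in five from -6.7 kcal/mol to -3.9 kcal/mol; this step's correction lies at the lower end of that range. On a further step of the class take 5.5 kcal/mol off the electronic barrier and keep a margin of 1.6 kcal/mol: that held in at least four of five counted steps. 97.2 kcal/mol less 5.5 kcal/mol leaves 91.7 kcal/mol; computed: 90.5 kcal/mol; the gap, 1.2 kcal/mol, lies inside the margin.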